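`O=C(C(F)(F)F)[C:7]#[N+:5][S-:6].c1coc([C:3]#[N:9])n1`

A carbonyl group that carries a trifluoromethyl group sits on C7, and an oxazole ring sits on C3, joined through the ring carbon between the ring oxygen and the ring nitrogen, in the reaction as drawn: `O=C(C(F)(F)F)[C:7]#[N+:5][S-:6].c1coc([C:3]#[N:9])n1>>O=C(C(F)(F)F)[c:7]1[n:5][s:6][c:3](-c2ncco2)[n:9]1`.

The step drawn here, read from left to right, is a 1,3-dipolar cycloaddition of a nitrile sulfide to a nitrile.

Which atoms of the nitrile sulfide take part? They are the chain C7, N5, S6. C7 is triple-bonded to N5, and N5 is singly bonded to S6. N5 carries the formal positive charge and S6 the formal negative charge. S6 is the open end of the chain and bears no other group. Beyond C7 stands the carbonyl carbon, which bears the carbonyl oxygen and the trifluoromethyl group.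

Which atoms of the nitrile take part? They are the two atoms of its cyano group, C3 and N9, joined by a triple bond. N9 is the terminal atom, and C3 has the oxazole ring as its one substituent. That ring has five atoms, namely one oxygen, one nitrogen and three carbons, and two of those carbons carry hydrogen.

Which bonds form between the two molecules? C7-N9 forms, joining the carbon end of the nitrile sulfide to the nitrogen of the nitrile. S6-C3 forms, joining the sulfur end to the nitrile carbon.

What becomes of the two triple bonds? C7-N5 and N9-C3 are each drawn triple in the reactants, and each stands as a ring bond in the product.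

What is new in the product? `O=C([c:7]1[n:5][s:6][c:3](-c2ncco2)[n:9]1)C(F)(F)F` holds a new five-membered ring, a thiadiazole, and carries no formal charges. In it C7 bears the carbonyl group with its trifluoromethyl group, and C3 bears the oxazole ring.

Barriers from the separated molecules, in electronic energy, in the gas phase, on geometries optimised at B3LYP-D3(BJ)/def2-SVP. Between B3LYP-D3(BJ)/def2-SVP and B3LYP-D3(BJ)/def2-TZVP this step's barrier moves by +2.8 kcal/mol: from 2.6 kcal/mol to 5.4 kcal/mol. The 30 steps of its class computed alike show +3.0 kcal/mol in the median for that change, eight of ten between +2.1 kcal/mol and +3.5 kcal/mol: this step lies inside that span. Add the class's median to a barrier at B3LYP-D3(BJ)/def2-SVP: in eight of ten or more of these steps the sum lay within 0.9 kcal/mol of the barrier at B3LYP-D3(BJ)/def2-TZVP; on a next step of the class allow for as much. This step's own sum, 5.6 kcal/mol, misses its barrier at B3LYP-D3(BJ)/def2-TZVP by 0.2 kcal/mol: within the allowance; with nothing added the two barriers lie 2.8 kcal/mol apart; this step is one of the 30 steps counted.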